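Let us put the drawing on the board and stay with it for a while. The diene is `O=C[C:3]([CH:1]=[CH2:2])=[CH2:7]`. C2 and C7 are bare methylene ends, C1 carries one hydrogen, and C3, which stands between C1 and C7, bears a formyl group. The second molecule is an aldehyde, here `c1coc(C[CH:8]=[O:5])c1`, with C8 as the carbonyl carbon and O5 as the carbonyl oxygen. C8 carries a hydrogen and a methylene, and that methylene bears the group we are going to vary.

We write the whole reaction as `O=C[C:3]([CH:1]=[CH2:2])=[CH2:7].c1coc(C[CH:8]=[O:5])c1>>O=C[C:3]1=[CH:1][CH2:2][C@@H:8](Cc2ccco2)[O:5][CH2:7]1`. Two bonds form, C2-C8 and C7-O5, and in every member of this series the reacting atoms C2, C1, C3, C7, O5 and C8 form a ring of six atoms at the transition state.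

The product is `O=C[C:3]1=[CH:1][CH2:2][C@@H:8](Cc2ccco2)[O:5][CH2:7]1`. Let us walk round its new ring as drawn: C2 to C8, C8 to O5, O5 to C7, C7 to C3, C3 to C1, and C1 back to C2. Set against the two starting molecules, C8-O5 drops to a single bond, C2-C1 and C3-C7 each drop to a single bond, and C1-C3 rises to a double bond. The formyl group stays on C3, outside the ring.

All five members share this much. The diene is the same in each, and the labels of the reacting atoms stay the same, so we can speak of C8 and O5 in every member without any change of name. What differs is the group on the methylene next to C8. That methylene stands between the group and C8 in all five, and no atom of the varied group belongs to the new ring.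

Now we sort them as drawn. The aldehydes `O=CCc1ccco1` and `O=CCc1ccoc1` carry a furyl ring, a ring of five atoms with one oxygen in it. In the 2-furyl member the methylene stands on a ring carbon bonded to that oxygen, and in the 3-furyl member one ring carbon lies between the two. The aldehydes `O=CCc1ccc(Br)cc1` and `O=CCc1cc(F)cc(F)c1` carry a benzene ring with halogen on it. The 4-bromophenyl group has its bromine on the ring carbon opposite the methylene. The 3,5-difluorophenyl group has two fluorines, each with one ring carbon between it and the carbon that bears the methylene. The fifth aldehyde, `O=CCF`, has no ring in that place at all, and its fluorine stands directly on the methylene.

So we have two furyl rings, two benzene rings and one lone fluorine, all at the same remove from C8. How high is the barrier for each of them? Which other quantity changes from member to member along with it? And how far have the two new bonds come at the saddle point?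

Before we put any energy on the board, we fix the footing: here the level is ωB97M-V/def2-TZVP//B3LYP-D3(BJ)/def2-SVP in the gas phase, energies are told in electronic energy and a barrier is measured from the separated molecules, save where something else is named. Starting from the drawing we already have, the calculation gives a barrier of 19.9 kcal/mol in electronic energy above the separated molecules at ωB97M-V/def2-TZVP//B3LYP-D3(BJ)/def2-SVP in the gas phase for the 2-furyl member. Now we set one furyl ring beside one benzene ring: the barrier in electronic energy above the separated molecules at ωB97M-V/def2-TZVP//B3LYP-D3(BJ)/def2-SVP in the gas phase for the 3-furyl member, 20.1 kcal/mol, is higher than that for the 4-bromophenyl member, 18.9 kcal/mol. The remaining pair both carry fluorine: the barrier in electronic energy above the separated molecules at ωB97M-V/def2-TZVP//B3LYP-D3(BJ)/def2-SVP in the gas phase for the 3,5-difluorophenyl member, 18.6 kcal/mol, and that for the fluoro member, 18.9 kcal/mol, are about the same. The spread comes to a range of 1.5 kcal/mol between the lowest and the highest value of the barrier in electronic energy above the separated molecules at ωB97M-V/def2-TZVP//B3LYP-D3(BJ)/def2-SVP in the gas phase in the series.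

We take the other quantities one at a time, beginning at the far end of the path, with the ring closed. What does the reaction energy do from member to member? Laying all five out, in rising order of the reaction energy in electronic energy between the separate, relaxed molecules of the two sides at ωB97M-V/def2-TZVP//B3LYP-D3(BJ)/def2-SVP in the gas phase: the fluoro member, -33.8 kcal/mol, and the 2-furyl member, -33.6 kcal/mol, and the 3,5-difluorophenyl member, -33.0 kcal/mol, and the 4-bromophenyl member, -32.9 kcal/mol, about the same; the 3-furyl member, -30.9 kcal/mol.

Next we go back to the saddle point and ask about geometry. How long are C2-C8 and C7-O5 there? For one furyl ring and one benzene ring, the optimised structures have lengths of 2.08 Å for C2-C8 and 1.97 Å for C7-O5 at the transition state of the 3-furyl member and lengths of 2.07 Å for C2-C8 and 1.98 Å for C7-O5 at the transition state of the 3,5-difluorophenyl member. With fluorine on the methylene, the optimised structure has lengths of 2.09 Å for C2-C8 and 1.97 Å for C7-O5 at the transition state of the fluoro member.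

Lengths alone leave open how much of each bond exists at that point, and for this we need a measure: the charges are IAO charges and the bond orders are of Wiberg's kind, in the IAO basis, at B3LYP-D3(BJ)/def2-SVP. On that measure, the transition state is central in all five members. How far has each new bond come? C2-C8 has made 44% of its change in bond order at the transition state of the 2-furyl member, and C7-O5 has made 39% of its change in bond order. Turning to the aldehyde with fluorine on the methylene, C2-C8 has made 42% of its change in bond order at the transition state of the fluoro member, and C7-O5 has made 40% of its change in bond order. For that aldehyde, C2-C8 and C7-O5 are about equally far along at the transition state of the fluoro member.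

One quantity remains, and it sits on the carbonyl atoms themselves. What charges do C8 and O5 bear at the saddle point? With a benzene ring on the methylene, the calculation has C8 with a charge of 0.18 e at the transition state of the 4-bromophenyl member and O5 with a charge of -0.44 e. With fluorine on the methylene, we find C8 with a charge of 0.16 e at the transition state of the fluoro member and O5 with a charge of -0.43 e.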